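On seeing `C[C@@H](OO)C(N)(N)O` beside `C[C@H](O)C(N)(N)OO`, the forecaster thought of two oxygen groups trading places across one carbon-carbon bond. In the labelled form, `C[C@@H:5]([O:1]O)[C:2](N)(N)[OH:7]>>C[C@H:5]([OH:7])[C:2](N)(N)[O:1]O`, the hydroperoxy oxygen O1 sits on C5 and the hydroxyl oxygen O7 sits on C2, the carbon that also carries two amino groups. C2-O7 and C5-O1 break, C2-O1 and C5-O7 form, and the reacting atoms make a ring of four atoms at the saddle point.

What would such a swap cost? The forecaster reasoned that both oxygens would have to bridge the two carbons in a small ring. It expected the barrier to be of the kind usual for double migrations, and it thought that the amino groups would bring it down somewhat.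

Where would O7 stand at the top of the path? The forecaster argued that lone pairs on the two nitrogens should help the hydroxyl group to leave C2. It expected the break of C2-O7 to run ahead of the making of C5-O7. The distance from O7 to C5 was expected to be the slightly longer of the two bridging distances.

Where along the path would the saddle point lie? The forecaster judged the two isomers to be close in energy, so it expected a transition state midway between them.

Now the optimised saddle point, beginning with the breaking bond at C2. The path starts with C2-O7 at 1.42 Å at the reactant end of the path, and the saddle point has C2-O7 at 2.13 Å at the transition state. The forecast of 2.00 Å for C2-O7 was 0.13 Å too short, which counts as a hit.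

The same oxygen is on its way to C5. The geometry at the top shows C5-O7 at 1.88 Å, on the way to C5-O7 at 1.41 Å at the product end of the path. On this distance, the blind forecast of 2.10 Å for C5-O7 at the transition state was 0.22 Å too long.

The hydroperoxy oxygen completes the ring, with C5-O1 at 1.94 Å and C2-O1 at 2.41 Å.

How far has each bond come? For what follows, charges are IAO charges and bond orders are Wiberg bond orders in the IAO basis, at B3LYP-D3(BJ)/def2-SVP. At C2, C2-O7 has made 83% of its change in bond order at the transition state, while C2-O1 has made 3% of its change in bond order. At C5, C5-O7 has made 43% of its change in bond order, and C5-O1 has made 59% of its change in bond order. Over the whole ring, on average the four forming and breaking bonds stand at 47% of their change in bond order. As to the place of the saddle point, the blind forecast that the transition state would be central holds: the transition state is central.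

Which motion carries the molecule over the top? The saddle point has a single imaginary frequency of 581i cm-1. Within that mode, of the stretching of the four forming and breaking bonds in the imaginary mode, C5-O1 makes up 49%, and of the stretching of the four forming and breaking bonds in the imaginary mode, C5-O7 makes up 45%.

The energies remain, and energies are given in electronic energy at M06-2X/def2-TZVP//B3LYP-D3(BJ)/def2-SVP in the gas phase, unless something else is named, and a barrier is counted from the minimum at the reactant end of the path. The two isomers are separated by a reaction energy in electronic energy between the minima at the two ends of the path at M06-2X/def2-TZVP//B3LYP-D3(BJ)/def2-SVP in the gas phase that comes to 0.7 kcal/mol. The climb was evaluated with three functionals: keeping the structures of the saddle point and of the minima on both sides as B3LYP-D3(BJ)/def2-SVP gave them, the barrier in electronic energy above the minimum at the reactant end of the path in the gas phase is 61.1 kcal/mol at B3LYP-D3(BJ)/def2-SVP, 66.1 kcal/mol at ωB97M-V/def2-TZVP and 70.4 kcal/mol at M06-2X/def2-TZVP. Regarding that height, the blind forecast of 52.0 kcal/mol for the barrier in electronic energy above the minimum at the reactant end of the path at M06-2X/def2-TZVP//B3LYP-D3(BJ)/def2-SVP in the gas phase was 18.4 kcal/mol too low.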